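Notes to self on this azimine step, structures before anything else. In `C/[N:4]=[N+:6](\C)[N-:2]C(=O)C(F)(F)F` the chain of three nitrogens runs N4, N6, N2. N4 carries a methyl group and is double-bonded to N6. N6 carries the second methyl group and the formal positive charge. N2 carries the formal negative charge and the trifluoroacetyl group, attached through its carbonyl carbon. In `CC(=O)[C:3]#[CH:8]` the triple bond runs between C3 and C8. C3 carries the acetyl group, and C8 is the terminal carbon with its one hydrogen. So one end of the alkyne has a carbonyl group right next to it, and the other end has a hydrogen. The nitrogen chain has an acyl group on one terminus and a methyl group on the other.

The full step as drawn: `C/[N:4]=[N+:6](\C)[N-:2]C(=O)C(F)(F)F.CC(=O)[C:3]#[CH:8]>>CC(=O)[C:3]1=[CH:8][N:2](C(=O)C(F)(F)F)[N:6](C)[N:4]1C`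

The step drawn here, read from left to right, is a 1,3-dipolar cycloaddition of an azimine to an alkyne.

Reading across the arrow, N4 ends up bonded to C3 and N2 ends up bonded to C8, so two bonds form, N4-C3 and N2-C8. The drawn product has a five-membered ring made of C3, C8, N2, N6 and N4, and the formal charges on N6 and N2 are gone. N4-N6 drops to a single bond. C3-C8 is a triple bond on the left of the arrow and a double bond on the right. The acetyl group stays on C3, the trifluoroacetyl group stays on N2, and the methyl groups stay on N4 and N6.

Open questions. Where along the path does the transition state lie? How high is it? Do N4-C3 and N2-C8 change together or one after the other?

To follow this I track two distances and their bond orders. Bond orders are Wiberg bond orders in the IAO basis. Energies are given in electronic energy at B3LYP-D3(BJ)/def2-SVP in the gas phase, unless something else is named, and a barrier is counted from the complex of the two partners.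

Take the two gaps between the partners on the climb: at 25% of the stretch of the path in which the bonds change the electronic energy at B3LYP-D3(BJ)/def2-SVP in the gas phase is 11.9 kcal/mol above the complex of the two partners, with N4-C3 at 2.52 Å (bond order 0.13), N2-C8 at 2.14 Å (0.24).

Next to look at is the top of the climb. Where does it lie? The transition state comes at 37% of the stretch of the path in which the bonds change, and judged by how far the bond changes have come, the transition state is early. How high is it? The climb comes out as a 13.8 kcal/mol barrier in electronic energy above the complex of the two partners at B3LYP-D3(BJ)/def2-SVP in the gas phase. Beside it stands a 16.9 kcal/mol barrier in electronic energy above the complex of the two partners at ωB97M-V/def2-TZVP//B3LYP-D3(BJ)/def2-SVP in the gas phase.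

Beyond the transition state the same two gaps are the thing to watch: at 51% of the stretch of the path in which the bonds change the electronic energy at B3LYP-D3(BJ)/def2-SVP in the gas phase is 10.2 kcal/mol above the complex of the two partners, with N4-C3 at 2.28 Å (bond order 0.38), N2-C8 at 1.68 Å (0.71). At 51% of that stretch the path is not yet at its end: the energy there lies 66.2 kcal/mol above the minimum at the product end of the path. The whole step has a reaction energy of -56.0 kcal/mol in electronic energy between the minima at the two ends of the path at B3LYP-D3(BJ)/def2-SVP in the gas phase.

And how do the two new bonds share out the change? Along the path the bonds change in one stage. N2-C8 is half changed at 42% of the stretch of the path in which the bonds change, and N4-C3 is half changed at 63% of that stretch. Along the path N2-C8 changes before N4-C3.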